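`O=[S@@:5]1[O:7][CH2:4][CH:2]=[CH:1][C@H:9]1C1CC1>>O=[S:5]=[O:7].C1CC1/[CH:9]=[CH:1]/[CH:2]=[CH2:4]`

`COC[C@@H:9]1[CH:1]=[CH:2][CH2:4][O:7][S@:5]1=O>>COC/[CH:9]=[CH:1]/[CH:2]=[CH2:4].O=[S:5]=[O:7]`

Read from left to right, both reactions drawn here are of one class: each is a retro-hetero-Diels-Alder loss of sulfur dioxide from a sultine to a diene.

The single change between the two structures is the group on C9: the cyclopropyl member carries a three-membered carbon ring there, joined through one of its ring carbons, and the methoxymethyl member carries a methylene linked to the oxygen of a methyl ether. The rest of the drawing is shared. Each reactant is a six-membered ring of S5, O7, C4, C2, C1 and C9, with a double bond between C1 and C2 and a further oxygen doubly bonded to S5 outside the ring. C4 is a ring methylene, and both C9 and S5 are drawn as stereocentres. Two bonds break in the same step, C9-S5 and C4-O7, and no new bond joins two atoms that were apart. Of the bonds that remain, C9-C1 rises to a double bond, C2-C4 rises to a double bond, C1-C2 drops to a single bond and O7-S5 rises to a double bond. The varied group sits directly on a reacting atom, C9, the carbon whose bond to S5 is lost. The products are sulfur dioxide, holding S5 and O7, and an open-chain diene that ends in a methylene at C4 and carries the varied group at its other end, on C9, drawn trans.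

Every barrier below is an electronic energy in the gas phase; one set of geometries, from B3LYP-D3(BJ)/def2-SVP, serves both levels; for either member a barrier is the height above the reactant at its lowest located minimum; no lower barrier is named where the two lie within 1.0 kcal/mol.

The cyclopropyl member's barrier stands at 18.6 kcal/mol and the methoxymethyl member's at 20.7 kcal/mol at B3LYP-D3(BJ)/def2-SVP: the cyclopropyl member has the lower one, by 2.1 kcal/mol.

At ωB97M-V/def2-TZVP the calculation gives 26.4 kcal/mol for the cyclopropyl member and 25.9 kcal/mol for the methoxymethyl member: the two lie 0.5 kcal/mol apart, too close to call.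

Going from B3LYP-D3(BJ)/def2-SVP to ωB97M-V/def2-TZVP, the barrier of the cyclopropyl member moves by +7.8 kcal/mol, that of the methoxymethyl member by +5.2 kcal/mol; the gap between the two, counted as the methoxymethyl member's barrier less the cyclopropyl member's, changes from +2.1 kcal/mol to -0.5 kcal/mol, by 2.6 kcal/mol.

With 240 pairs of 221 reactions of this class counted, 5.6 kcal/mol is the median size of a barrier's move and 0.4 kcal/mol that of a gap's; eight of ten gaps move by 1.2 kcal/mol or less; where the gap is called at B3LYP-D3(BJ)/def2-SVP, in 117 pairs, the order holds at ωB97M-V/def2-TZVP in 87, turns in 1 and is too close to call in 29; the count holds this pair too.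

As for a further pair of this class, the estimate of the gap at ωB97M-V/def2-TZVP is the gap at B3LYP-D3(BJ)/def2-SVP, to within 1.2 kcal/mol in eight cases of ten; against a gap's 0.4 kcal/mol, a barrier's own median move is 5.6 kcal/mol: twice as much or more; these numbers are on the change of level alone, not on how true either level is.

This pair's gap moves by 2.6 kcal/mol, beyond the 1.2 kcal/mol that eight of ten keep; the pair's order, called at B3LYP-D3(BJ)/def2-SVP, comes too close to call at ωB97M-V/def2-TZVP.

How often such an estimate holds was counted on some computed cases of the class; for further cases it may hold less often.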